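`C[C:3]1(C)[CH:4]=[C:9](c2cc(F)cc(F)c2)[CH:7]=[CH:1][S:6]1>>C[C:3](C)=[CH:4]/[C:9](c1cc(F)cc(F)c1)=[CH:7]\[CH:1]=[S:6]`

`CCC[C:9]1=[CH:4][C:3](C)(C)[S:6][CH:1]=[CH:7]1>>CCC/[C:9]([CH:4]=[C:3](C)C)=[CH:7]/[CH:1]=[S:6]`

The two reactions drawn here belong to one class: read from left to right, each is a six-electron ring opening of a 2H-thiopyran, in which the bond from sulfur to the saturated ring carbon breaks, to an open-chain thiocarbonyl compound with a cis middle double bond.

Both reactions share one ring skeleton. Each reactant is a six-membered ring of five carbons and one sulfur, with two double bonds in the ring. In the 3,5-difluorophenyl member and the propyl member alike, S6 is bonded to C1 and to C3, C3 carries two methyl groups, and the ring runs on from C3 through C4, C9 and C7 back to C1, with double bonds at C4-C9 and C7-C1. No bond forms in either reaction. S6-C3 breaks, so the ring opens to a chain. In the drawn products, S6-C1, C3-C4 and C9-C7 each rise to a double bond, while C4-C9 and C7-C1 each drop to a single bond.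

The two members differ at one position, the group on C9. The 3,5-difluorophenyl member carries there a benzene ring with two fluorine atoms, bonded through a ring carbon; the propyl member carries a straight chain of three carbons, bonded through its end carbon. C9 is neither end of S6-C3: it stands next to C4, which is bonded to C3, and lies across the ring from S6. Each product is an open chain with S6 double-bonded to C1 at one end and the two methyl groups on C3 at the other, and the varied group stands on the middle double bond, at C9.

The geometries come from B3LYP-D3(BJ)/def2-SVP for both levels; the two barriers have one kind of zero: the reactant at its lowest located minimum; two barriers that lie 1.0 kcal/mol or less apart count as too close to call; the barriers are told in electronic energy, in the gas phase.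

For the 3,5-difluorophenyl member the barrier at M06-2X/def2-TZVP is 28.8 kcal/mol, for the propyl member it is 29.9 kcal/mol; the gap is 1.1 kcal/mol, and the lower barrier is the 3,5-difluorophenyl member's.

At ωB97M-V/def2-TZVP, the 3,5-difluorophenyl member has a barrier of 30.2 kcal/mol and the propyl member one of 31.2 kcal/mol: 1.0 kcal/mol apart, and so too close to call.

The 3,5-difluorophenyl member's barrier moves by +1.4 kcal/mol from M06-2X/def2-TZVP to ωB97M-V/def2-TZVP, the propyl member's by +1.3 kcal/mol; the propyl member's barrier less the 3,5-difluorophenyl member's makes a gap of +1.1 kcal/mol before the change and of +1.0 kcal/mol after, a move of 0.1 kcal/mol.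

Taking the counted pairs of the class together, 263 pairs of 242 reactions, barriers move by 1.2 kcal/mol in the median, gaps by 0.2 kcal/mol, each taken without its sign; in eight of ten pairs the gap moves by 0.4 kcal/mol at most; among the 154 pairs with a called gap at M06-2X/def2-TZVP the order is the same at ωB97M-V/def2-TZVP for 148, the other way round for none and too close to call for 6; the count holds this pair too.

Turning to a further pair of the class, what the gap is at M06-2X/def2-TZVP serves as the estimate at ωB97M-V/def2-TZVP, and 0.4 kcal/mol is what eight of ten keep within; the barriers themselves move at least twice as far: 1.2 kcal/mol in the median against 0.2 kcal/mol; these numbers are on the change of level alone, not on how true either level is.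

Worked on this pair: a move of 0.1 kcal/mol, within the 0.4 kcal/mol that eight of ten keep; the pair's order, called at M06-2X/def2-TZVP, comes too close to call at ωB97M-V/def2-TZVP.

How often such an estimate holds was counted on some computed cases of the class; for further cases it may hold less often.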